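`C[CH2:6][OH:8].C[C:5](CF)=[O:9]`

The bonds to be made are H6-C5 and H8-O9, and the bonds to be broken are H6-C6 and O8-H8, in the reaction as drawn: `C[CH2:6][OH:8].C[C:5](CF)=[O:9]>>C[CH:6]=[O:8].C[C@H:5](CF)[OH:9]`. As drawn, from left to right, this step is an uncatalysed transfer of two hydrogens from an alcohol to a carbonyl group. The alcohol is ethanol, `C[CH2:6][OH:8]`, whose C6 bears a methyl group, O8, H6 and one further hydrogen; O8 bears H8. The carbonyl partner is fluoroacetone, `C[C:5](=[O:9])CF`, whose C5 bears a methyl group and a fluoromethyl group and is double-bonded to O9. H6 passes from C6 to C5, and H8 passes from O8 to O9. C6-O8 rises to a double bond, giving acetaldehyde, `CC=O`. C5-O9 drops to a single bond, giving the fluorinated alcohol `C[C@@H:5]([OH:9])CF`, drawn as one enantiomer, in which C5 carries four different groups. The zero of every barrier is the separated molecules; a solvent model enters by single points alone, on the geometries optimised in the gas phase; all barriers rest on electronic energies from B3LYP-D3(BJ)/def2-SVP. For this step the calculation gives a barrier of 19.6 kcal/mol in the gas phase and of 22.1 kcal/mol in a conductor-like polarizable continuum model of acetonitrile: a change of +2.5 kcal/mol. Among the steps counted for the class, 249 in all, this change of medium moves the barrier by +2.4 kcal/mol in the median; +1.7 kcal/mol to +3.0 kcal/mol covers eight of ten steps; this step, itself counted, lies within that span. For a further step that belongs to this class, to get the barrier in the conductor-like model of acetonitrile, add 2.4 kcal/mol to the one in the gas phase; the margin that goes with the estimate is 0.7 kcal/mol, the span's greatest distance from the median; the margin tells how well the one medium's barrier can stand in for the other's, nothing on the continuum model's accuracy. For the step at hand, 19.6 kcal/mol plus 2.4 kcal/mol gives 22.0 kcal/mol; computed in the conductor-like model of acetonitrile, the barrier is 22.1 kcal/mol, so that 0.1 kcal/mol lies between the two, inside the margin; without the 2.4 kcal/mol of the rule the gap is 2.5 kcal/mol. With the geometries unchanged, a better level, ωB97M-V/def2-TZVP, gives this step a gas-phase barrier of 28.7 kcal/mol.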